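The bonds to be made and broken carry their atom labels in the reaction as drawn: `CS[C:2](C)=[CH2:10].C[C:3](=[O:6])[O:9][OH:8]>>CS[C@:2]1(C)[CH2:10][O:8]1.C[C:3]([OH:6])=[O:9]`. As drawn, from left to right, this step is an epoxidation of an alkene by a peracid (the Prilezhaev reaction). On the left stands the alkene `[CH2:10]=[C:2](C)SC`, whose double bond joins C2 to the methylene carbon C10. C2 also bears a methyl group and the sulfur of a methylthio group. The second reactant is peracetic acid, `C[C:3](=[O:6])[O:9][OH:8]`, in which C3 carries a methyl group, a double bond to O6 and a single bond to O9, and the chain runs on from O9 through O8 to H8. On the right stand the epoxide `CS[C@:2]1(C)[CH2:10][O:8]1` and acetic acid `C[C:3](=[O:9])[OH:6]`. The epoxide is a three-membered ring of two carbons and one oxygen. New on the product side are C10-O8 and C2-O8, which join O8 to both alkene carbons, and H8-O6, the hydroxyl bond of the acid. Gone are O8-O9 and O8-H8: O8 leaves O9 and passes to the alkene, and H8 passes from O8 to O6. C10-C2 drops to a single bond. C3-O6 drops to a single bond, and O9-C3 rises to a double bond. C2 is drawn as a stereocentre with one configuration. Both levels are run on one set of geometries, from B3LYP-D3(BJ)/def2-SVP; all energies are electronic energies in the gas phase; a reaction energy is the difference between the separate, relaxed molecules of the two sides. The reaction energy of this step is -50.6 kcal/mol at M06-2X/def2-TZVP, -47.8 kcal/mol at ωB97M-V/def2-TZVP: a shift of +2.8 kcal/mol. Among the 503 steps counted for this class, the shift has its median at +3.1 kcal/mol; +2.5 kcal/mol to +3.8 kcal/mol holds eight of ten; this step, one of those counted, lies inside that span. With a further step of this class in hand, add 3.1 kcal/mol to its reaction energy at M06-2X/def2-TZVP to estimate the one at ωB97M-V/def2-TZVP, usually to within 0.7 kcal/mol (how far the span above reaches from its median); such a margin covers the move from one level to the other and says nothing of the error left at the second. For this step the rule yields -50.6 kcal/mol plus 3.1 kcal/mol, that is -47.5 kcal/mol; the calculation at ωB97M-V/def2-TZVP has -47.8 kcal/mol; the difference, 0.3 kcal/mol, is inside the margin.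

How often such an estimate holds was counted on some computed cases of the class; for further cases it may hold less often.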